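Seeing `Fc1ccc(-[n:6]2[n:7][n:3][c:1](-c3ccccc3)[n:4]2)cc1>>Fc1ccc([N-:6][N+:4]#[C:1]c2ccccc2)cc1.[N:7]#[N:3]` on the board, the forecaster reasoned that a very stable ring would be traded for a reactive dipole. The step drawn here, read from left to right, is a loss of dinitrogen from a 2,5-disubstituted tetrazole to a nitrile imine. Let us read the drawing slowly, so that everyone at the board starts from the same place. The ring has five atoms, in the order N6, N7, N3, C1, N4 and back to N6. N6 carries the fluorophenyl group and C1 carries the phenyl group. Two ring bonds break, C1-N3 and N6-N7, so N7 and N3 leave as dinitrogen, while N4 stays joined to both C1 and N6. On the right of the arrow, N7-N3 is drawn as a triple bond and so is C1-N4, with a formal positive charge on N4 and a formal negative charge on N6.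

Now we retrace the forecaster's argument. The forecaster assumed that the first cost would be the loss of the ring's stabilisation, with two partial double bonds to stretch. The forecaster reasoned that the phenyl group on C1 would spread the incipient positive character, and that the fluorophenyl group on N6 would spread the negative charge. Dinitrogen should pay back much of the energy through the tightening of N7-N3. The forecaster concluded that the step would still be uphill overall. It guessed a figure for the barrier from that balance. The forecaster expected both breaking bonds to stand well extended at the saddle point. The forecaster reasoned that the scission of C1-N3 would generate the more charge-separated end, so C1-N3 should be somewhat longer than N6-N7. The forecaster reasoned that the energy would climb steadily toward a product lying uphill, so the transition state should be central.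

We leave the argument there and open the calculation, taking one bond at a time. We begin with the carbon-nitrogen bond that opens. The computed path has a C1-N3 distance of 1.36 Å at the reactant end of the path and a C1-N3 distance of 1.79 Å at the transition state. The forecast of 2.05 Å for C1-N3 came out 0.26 Å too long.

Next comes the nitrogen-nitrogen bond on the other side of the ring. The optimised structures have an N6-N7 distance of 1.33 Å at the reactant end of the path and an N6-N7 distance of 2.22 Å at the transition state. The forecast of 1.92 Å for N6-N7 came out 0.30 Å too short.

We stay at the saddle point and ask how the atoms move there. The structure has a single imaginary frequency of 406i cm-1. Of the stretching of the two breaking bonds in the imaginary mode, C1-N3 makes up 87%. How many stages do we count along the way from the ring to the products? The path has a single stage.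

Now the climb, and we fix our convention on the board before we write down any energy: unless something else is named, an energy here is an electronic energy at ωB97M-V/def2-TZVP on geometries from B3LYP-D3(BJ)/def2-SVP in the gas phase, and a barrier is counted from the minimum at the reactant end of the path. For this step the calculation gives a barrier of 47.1 kcal/mol in electronic energy above the minimum at the reactant end of the path at ωB97M-V/def2-TZVP//B3LYP-D3(BJ)/def2-SVP in the gas phase. The blind forecast of 40.0 kcal/mol for the barrier in electronic energy above the minimum at the reactant end of the path at ωB97M-V/def2-TZVP//B3LYP-D3(BJ)/def2-SVP in the gas phase came out 7.1 kcal/mol too low. Beside it on the board we write a reaction energy of 21.2 kcal/mol in electronic energy between the minima at the two ends of the path at ωB97M-V/def2-TZVP//B3LYP-D3(BJ)/def2-SVP in the gas phase.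

That leaves the look of the saddle point, and for this we want a measure of the bonding and of the electrons: the bond orders are of Wiberg's kind, in the IAO basis and the charges are IAO charges, at B3LYP-D3(BJ)/def2-SVP. For the two breaking bonds we write down a bond order of 0.52 for C1-N3 at the transition state and a bond order of 0.28 for N6-N7. For the two bonds drawn as triple on the right of the arrow we write down a bond order of 1.84 for C1-N4 and a bond order of 2.54 for N7-N3. Three atoms deserve a pair of values each, one for each place on the path. On N6 we have a charge of 0.16 e on N6 at the reactant end of the path and a charge of -0.17 e on N6 at the transition state. On N3 we have a charge of -0.21 e on N3 at the reactant end of the path and a charge of -0.04 e on N3 at the transition state. On C1 we have a charge of 0.18 e on C1 at the reactant end of the path and a charge of 0.12 e on C1 at the transition state.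

How far has each breaking bond come, measured from one end of the path to the other? C1-N3 has made 61% of its change in bond order, and N6-N7 has made 78% of its change in bond order. Along the path C1-N3 lags behind N6-N7. On average the two breaking bonds stand at 69% of their change in bond order at the transition state. The blind forecast that the transition state would be central does not hold: this is a late transition state.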